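`Fc1cc(F)cc([C:2]#[N+:9][S-:1])c1.CC(C)(C)[C:6]#[CH:3]`

Two bonds have to be made in this step: C2-C6 forms between the carbon of the sulfur-bearing reactant and the substituted carbon of the alkyne, and S1-C3 forms between the terminal sulfur and the alkyne carbon that carries hydrogen. No bond breaks. C2-N9 and C6-C3 are drawn as triple bonds in the reactants and as ring bonds in the product, and each loses bond order. The whole change, with its labels, is `Fc1cc(F)cc([C:2]#[N+:9][S-:1])c1.CC(C)(C)[C:6]#[CH:3]>>CC(C)(C)[c:6]1[c:2](-c2cc(F)cc(F)c2)[n:9][s:1][cH:3]1`.

One reactant is `Fc1cc(F)cc([C:2]#[N+:9][S-:1])c1`, a three-atom chain of C2, N9 and S1 with a formal positive charge on N9 and a formal negative charge on S1. The single substituent of the chain stands on C2: a phenyl ring with fluorine atoms on both positions meta to C2. Neither N9 nor S1 bears a further group. The other reactant is `CC(C)(C)[C:6]#[CH:3]`, a terminal alkyne. C6 carries a tert-butyl group, whose quaternary carbon is joined directly to C6, and C3 carries one hydrogen.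

The product is `CC(C)(C)[c:6]1[cH:3][s:1][n:9][c:2]1-c1cc(F)cc(F)c1`, an isothiazole: a five-membered ring of three carbons, one nitrogen and one sulfur, with the nitrogen and the sulfur adjacent. Read round the ring, the atoms run S1, N9, C2, C6, C3 and back to S1. The difluorophenyl group stays on C2, next to N9 in the ring, with both fluorine atoms still on its phenyl ring. The tert-butyl group stays on C6, and the hydrogen stays on C3, next to S1. The two carbon substituents thus stand on adjacent ring atoms, C2 and C6. The product, as drawn, is neutral and has no charged atom.

A card of this reaction's class is counted over 59 reactions that we have computed ourselves, each with a path that joins its two ends; each is, as drawn, a 1,3-dipolar cycloaddition of a nitrile sulfide to an alkyne; all of them are computed here along the path that bonds the substituted carbon of the alkyne to the carbon end of the dipole, and vary in the group on the nitrile sulfide's carbon and in the group on the triple bond; the card was counted without this reaction, of which the same holds. Energies are electronic energies at ωB97M-V/def2-TZVP//B3LYP-D3(BJ)/def2-SVP in the gas phase; a barrier counts from the separated molecules. Eight of ten barriers of the card lie between 5.0 kcal/mol and 13.3 kcal/mol; the median, 6.8 kcal/mol, is the estimate for this reaction. With each member left out in turn, the median of the others misses its barrier by 3.2 kcal/mol on the mean and comes within two kcal/mol for 37% of them. This reaction's barrier from the calculation itself is 15.1 kcal/mol. Against the card's middle eight tenths this barrier lies over the span's upper end. The estimate is 8.3 kcal/mol too low; this miss is larger than the card's mean error, 3.2 kcal/mol. At the saddle point, for C2-C6 the card's middle eight tenths run from 2.31 Å to 2.45 Å; the median of all, 2.40 Å, is the estimate; the calculated length, 2.46 Å, lies 0.06 Å from it; for S1-C3 the card's middle eight tenths run from 2.55 Å to 2.75 Å; the median of all, 2.65 Å, is the estimate; the calculated length, 2.58 Å, lies 0.07 Å from it. Which of the two forming bonds is the longer, the estimate has right: S1-C3. By how far its bonds have changed, this is an early transition state.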